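Question: the bicycle `N#C[C:7]1=[C:5](C2OCCO2)[C@@H:2]2O[C@H:1]1[CH:4]=[CH:6]2` can give up either of its two carbon bridges, so which loss has the lower barrier, and what distinguishes the two transition states?

Answer. The two paths share a great deal. The reactant holds a six-membered carbon ring spanned by an oxygen bridge. C1 and C2 are the bridgehead carbons, and both carry the oxygen. Between them run two bridges of two carbons each, C7 and C5 on one side, C4 and C6 on the other, and each bridge holds a double bond. The cyano group stands on C7, the dioxolane ring stands on C5, and C4 and C6 carry one hydrogen each. Both paths keep the oxygen bridge, both break two carbon-carbon bonds, and both end in a furan ring and a separate molecule with a carbon-carbon triple bond. The two drawings below carry the same labels on the same skeleton. Their reactants are drawn as mirror images, but either enantiomer can take either path.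

The fork lies in which bridge leaves. The path named loss of less substituted bridge is drawn as `N#C[C:7]1=[C:5](C2OCCO2)[C@@H:2]2O[C@H:1]1[CH:4]=[CH:6]2>>N#C[c:7]1[c:5](C2OCCO2)[cH:2]o[cH:1]1.[CH:6]#[CH:4]`. Here C2-C6 breaks and C1-C4 breaks. C2-C5 rises to a double bond, C7-C1 rises to a double bond, C5-C7 drops to a single bond, and C4-C6 rises to a triple bond. The furan ring of this path holds C1, C2, C5 and C7 with the oxygen, and it keeps both substituents.

The path named loss of more substituted bridge is drawn as `N#C[C:7]1=[C:5](C2OCCO2)[C@H:2]2O[C@@H:1]1[CH:4]=[CH:6]2>>N#C[C:7]#[C:5]C1OCCO1.o1[cH:2][cH:6][cH:4][cH:1]1`. Here C2-C5 breaks and C1-C7 breaks. C2-C6 rises to a double bond, C4-C1 rises to a double bond, C6-C4 drops to a single bond, and C7-C5 rises to a triple bond. The furan ring of this path holds C1, C2, C4 and C6 with the oxygen and carries neither substituent. Both substituents leave on the triple-bonded fragment.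

Several things are open. How much charge sits on the departing carbons at each saddle point? How high is each barrier from the common reactant? Do the two breaking bonds of a path move evenly, and where on the path does each saddle point lie?

For the analysis of the saddle points, by bond order is meant the Wiberg bond order in the IAO basis, by charge the IAO charge, at B3LYP-D3(BJ)/def2-SVP. Where C2-C6 and C1-C4 are breaking, the departing carbons carry a charge of -0.21 e on C4 at the transition state of the loss of less substituted bridge path and a charge of -0.21 e on C6. Where C2-C5 and C1-C7 are breaking, the departing carbons carry a charge of -0.13 e on C7 at the transition state of the loss of more substituted bridge path and a charge of -0.04 e on C5.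

Now the heights of the two saddle points. The level is ωB97M-V/def2-TZVP//B3LYP-D3(BJ)/def2-SVP in the gas phase and the energies are given in electronic energy, unless something else is named; a barrier is counted from the reactant at its lowest located minimum. With that convention in place, going from the loss of more substituted bridge path to the loss of less substituted bridge path raises the barrier in electronic energy above the reactant at its lowest located minimum at ωB97M-V/def2-TZVP//B3LYP-D3(BJ)/def2-SVP in the gas phase by 3.1 kcal/mol, from 40.2 kcal/mol to 43.3 kcal/mol. The loss of more substituted bridge path is favoured over the loss of less substituted bridge path, of the paths computed.

What distinguishes the two transition states? The evenness of the bond breaking comes up for inspection now. The synchronicity at the transition state of the loss of less substituted bridge path, 0.97, is larger than that at the transition state of the loss of more substituted bridge path, 0.78. Which breaking bond has come further on each path? At the transition state of the loss of less substituted bridge path, C2-C6 and C1-C4 are about equally far along, while C1-C7 is further along than C2-C5 at the transition state of the loss of more substituted bridge path. Where do the saddle points lie along their paths? The transition state is late in both paths. Three further measures stand side by side as well: the two paths are about the same in the mean share of their change in bond order that the two breaking bonds have made, the charge on C2 and the charge on C1, all at the transition state.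

The separated products come next. The reaction energy in electronic energy between the separate, relaxed molecules of the two sides at ωB97M-V/def2-TZVP//B3LYP-D3(BJ)/def2-SVP in the gas phase on the loss of more substituted bridge path, 21.8 kcal/mol, is higher than that on the loss of less substituted bridge path, 17.7 kcal/mol.

How far does the gap hang on the method?

The barrier in electronic energy above the reactant at its lowest located minimum at B3LYP-D3(BJ)/def2-SVP in the gas phase on the loss of more substituted bridge path, 31.6 kcal/mol, is lower than that on the loss of less substituted bridge path, 38.9 kcal/mol.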